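`[CH:6]#[N+:2][S-:8].CC(C)[C:9]1=[CH:3]CCC1`

Two bonds have to be made here, C6-C9 and S8-C3, and the reaction as drawn is `[CH:6]#[N+:2][S-:8].CC(C)[C:9]1=[CH:3]CCC1>>CC(C)[C@@:9]12CCC[C@@H:3]1[S:8][N:2]=[CH:6]2`. As drawn, from left to right, this step is a 1,3-dipolar cycloaddition of a nitrile sulfide to an alkene.

Take the small partner atom by atom. C6 carries the one hydrogen and is drawn triple to N2. N2 carries the formal plus charge, and S8, at the other end of the chain, carries the formal minus charge. In the other partner, C9 and C3 are the two ends of the ring double bond. C9 carries the isopropyl group and C3 carries one hydrogen. That ring has five carbons. So each end of the three-atom chain has a carbon of the double bond to reach: C6 goes to C9, and S8 goes to C3.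

Now read the right-hand side. C9-C3 drops to a single bond, and C6-N2 is drawn double. The chain of C6, N2 and S8 stays intact and ends up inside the new ring, closed by C9 and C3. The product has two five-membered rings that share one bond. C9 now has four carbon neighbours and carries the isopropyl group as drawn, while C3 holds the sulfur. Nothing has to be broken outright.

For someone planning with this step, the drawing gives the connectivity and leaves two things open: where the transition state lies on the path, and how high the barrier is.

For the numbers, what follows is electronic energy at B3LYP-D3(BJ)/def2-SVP in the gas phase wherever nothing else is named, with each barrier counted from the complex of the two partners. As for tracking the bonds, by bond order is meant the Wiberg bond order in the IAO basis.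

Where on the path does the transition state lie? The transition state comes at 26% of the stretch of the path in which the bonds change. Judged by how far the bond changes have come, the transition state is early. The atoms to look at there are C6 and C9, and S8 and C3: at 26% of the stretch of the path in which the bonds change the electronic energy at B3LYP-D3(BJ)/def2-SVP in the gas phase is 10.0 kcal/mol above the complex of the two partners, with C6-C9 at 2.21 Å (bond order 0.28), S8-C3 at 2.89 Å (0.23).

How high is the barrier? The calculation finds a 10.0 kcal/mol barrier in electronic energy above the complex of the two partners at B3LYP-D3(BJ)/def2-SVP in the gas phase. Beside it stands a 13.3 kcal/mol barrier in electronic energy above the complex of the two partners at ωB97M-V/def2-TZVP//B3LYP-D3(BJ)/def2-SVP in the gas phase. The path has a single stage.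

Then look at C6-C9 and S8-C3 again: at 74% of the stretch of the path in which the bonds change the electronic energy at B3LYP-D3(BJ)/def2-SVP in the gas phase is 13.8 kcal/mol below the complex of the two partners, with C6-C9 at 1.58 Å (bond order 0.91), S8-C3 at 2.46 Å (0.74).

At 74% of that stretch the path is not yet at its end: the energy there lies 27.1 kcal/mol above the minimum at the product end of the path. The step has a reaction energy in electronic energy between the minima at the two ends of the path at B3LYP-D3(BJ)/def2-SVP in the gas phase that comes to -40.9 kcal/mol. With the geometries unchanged, a better level, ωB97M-V/def2-TZVP, gives this step a reaction energy of -49.6 kcal/mol.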